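The bonds to be made and broken are read off `C[C:9](=O)[NH:4][CH2:6]C>>[H]/[N:4]=[CH:6]\C.C[CH:9]=O`: C9-H6 forms, C6-H6 breaks and N4-C9 breaks. The bonds that change in this step: a carbon-hydrogen bond forms, a carbon-hydrogen bond breaks, a carbon-nitrogen bond breaks and a carbon-nitrogen single bond becomes a double bond; the members of its class, steps that start from one molecule, drawn from two public data sets and recomputed here, share this pattern. The sorting looks at the changing bonds and at which of them share an atom, at nothing beyond in the molecule; the members hold up to 10 non-hydrogen atoms.

What is the starting molecule? It is `C[CH2:6][NH:4][C:9](C)=O`, a secondary amide. C9 is its carbonyl carbon: it bears a methyl group and a doubly bonded oxygen, and a single bond joins it to N4. N4 bears one hydrogen and is also bonded to C6. C6 is the carbon of an ethyl group on that nitrogen, and it bears a methyl group, one further hydrogen and H6.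

Which atoms does the change involve? There are four: C9, N4, C6 and H6. At the saddle point these reacting atoms form a ring of four atoms, with H6 between C6 and C9.

What is new in the products? One molecule has become two. The first is `[H]/[N:4]=[CH:6]\C`, an imine: C6-N4 rises to a double bond, N4 now bears one hydrogen, and C6 bears one hydrogen and a methyl group. The second is `C[CH:9]=O`, an aldehyde, in which C9 now bears the former H6.

B3LYP-D3(BJ)/def2-SVP, gas phase, for energies, geometries and harmonic frequencies alike; in this class one molecule passes through the saddle point, and both barriers count from the minimum at the reactant end of the path. At absolute zero the vibrations still hold energy, the zero-point energy; its change up to the saddle point corrects the electronic barrier. For this step the calculation gives 88.8 kcal/mol in electronic energy and 84.9 kcal/mol with zero-point energy: its correction is -3.9 kcal/mol. Counted over 83 of the class's steps, the correction has a median of -4.1 kcal/mol; the middle four fifths reach from -5.1 kcal/mol to -3.6 kcal/mol; the step told here lies inside that range. On a further step of the class take 4.1 kcal/mol off the electronic barrier and keep a margin of 1.0 kcal/mol: that held in at least four of five counted steps. Checked on this step itself: 84.7 kcal/mol from the rule, 84.9 kcal/mol from the calculation, a distance of 0.2 kcal/mol, inside the margin.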